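`CC[C:8]#[N+:5][CH2-:7].CC(C)(C)[C:2]#[CH:9]>>CC[C:8]1=[N:5][CH2:7][C:2](C(C)(C)C)=[CH:9]1`

`CC[C:8]#[N+:5][CH2-:7].O=[N+]([O-])c1ccc([C:2]#[CH:9])cc1>>CC[C:8]1=[N:5][CH2:7][C:2](c2ccc([N+](=O)[O-])cc2)=[CH:9]1`

Each of the two reactions drawn here, read from left to right, is a 1,3-dipolar cycloaddition of a nitrile ylide to an alkyne.

The two structures differ in one group, the substituent on C2 of the alkyne. The tert-butyl member carries a tert-butyl group there, attached through its quaternary carbon. The 4-nitrophenyl member carries a benzene ring at that position, attached directly to C2, with a nitro group on the ring carbon para to that attachment. The group therefore sits directly on a reacting atom, one that receives a new bond.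

Everything else in the drawings is common to both members. The nitrile ylide has an ethyl group on C8, which is triply bonded to the formally positive N5, and N5 in turn bears the formally negative methylene carbon C7. The alkyne is terminal: C9 carries a hydrogen atom, and C2 carries the varied group.

Two new bonds join the molecules. C8-C9 forms between the nitrile carbon of the ylide and the terminal alkyne carbon, and C7-C2 forms between the methylene carbon and the substituted alkyne carbon. No bond breaks as drawn.

Each product contains a five-membered ring of four carbon atoms and one nitrogen atom. In that ring, the carbon-nitrogen triple bond of the ylide appears as a double bond, and C9-C2, a triple bond in the alkyne, stands as a double bond. C7 is a ring methylene between N5 and C2, the ethyl group remains on C8, and the varied group remains on C2.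

The geometries come from B3LYP-D3(BJ)/def2-SVP for both levels; gaps of 1.0 kcal/mol or less are left uncalled; the two barriers have one kind of zero: the separated molecules; the numbers compared are electronic energies in the gas phase.

For the tert-butyl member the barrier at M06-2X/def2-TZVP is 10.7 kcal/mol, for the 4-nitrophenyl member it is 5.1 kcal/mol: the two lie 5.6 kcal/mol apart, and the 4-nitrophenyl member has the lower barrier.

At ωB97M-V/def2-TZVP, the tert-butyl member has a barrier of 10.1 kcal/mol and the 4-nitrophenyl member one of 5.5 kcal/mol; between the two lies a gap of 4.6 kcal/mol, the 4-nitrophenyl member being the lower.

The change from M06-2X/def2-TZVP to ωB97M-V/def2-TZVP moves the tert-butyl member's barrier by -0.6 kcal/mol and the 4-nitrophenyl member's by +0.4 kcal/mol; the 4-nitrophenyl member's barrier less the tert-butyl member's makes a gap of -5.6 kcal/mol before the change and of -4.6 kcal/mol after, a move of 1.0 kcal/mol.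

For the 173 pairs counted in this class, which 185 reactions make up, the median size of a barrier's move is 0.4 kcal/mol, that of a gap's move 0.2 kcal/mol; 0.3 kcal/mol or less holds for eight of ten gaps; of the 101 pairs whose gap is called at M06-2X/def2-TZVP, the order is kept at ωB97M-V/def2-TZVP by 97, turned round by none and too close to call for 4; this pair is one of those counted.

Turning to a further pair of the class, the gap at ωB97M-V/def2-TZVP is estimated as the gap at M06-2X/def2-TZVP, plus or minus 0.3 kcal/mol in eight cases of ten; a single barrier is another matter: its median move, 0.4 kcal/mol, is at least twice the gap's, 0.2 kcal/mol; what is counted is how the change of level carries through a pair, not the error of either level.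

This pair's own move of the gap, 1.0 kcal/mol, lies beyond the 0.3 kcal/mol of eight in ten; the order of the two holds, with the 4-nitrophenyl member the lower at M06-2X/def2-TZVP as at ωB97M-V/def2-TZVP.

How often such an estimate holds was counted on some computed cases of the class; for further cases it may hold less often.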